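Two bonds are at stake in `c1cc([c:2](c(CN(CC)CCNc2nc3c(cccc3)[nH]2)c1)[O-:9])F.[CH3:1][Br:4]>>[c:2]1(c(cccc1CN(CCNc1[nH]c2c(cccc2)n1)CC)F)[O:9][CH3:1].[Br-:4]`: O9-C1 forms and C1-Br4 breaks. The change drawn is a displacement of halide from an alkyl halide by an aryloxide. In the substrate the formal negative charge stands on O9, which is bonded to ring carbon C2; C2 lies between the ring carbon that bears the fluorine and the ring carbon that bears the methylene group of the side chain. In the bromomethane C1 carries Br4. In the products O9 is bonded to C1 and Br4 is a bromide ion. How high does the saddle point between these pictures stand? Is that height one number, or does it change with the kind of energy and with the zero of the count? To answer, gas-phase electronic energy is meant, measured from the isolated molecules, save where noted. Behind energies and geometries stands OrbMol v2 (a neural network potential). The calculation finds for the saddle point a barrier of 10.0 kcal/mol above the separated molecules, in electronic energy. In the treatment of low modes after Grimme, the entropy of each vibration lies between that of a harmonic oscillator and that of a free rotor, a softer vibration lying closer to the rotor, while zero-point energy and enthalpy stay harmonic. In free energy (1 atm, 298 K, Grimme's treatment of low modes), the barrier counted from the isolated molecules stands 12.5 kcal/mol above its value in electronic energy. Computed on this footing, the saddle point has a barrier of 22.5 kcal/mol above the separated molecules, in free energy. From which zero is the barrier counted? Two partners offer two: the separated molecules, or the minimum that the substrate and the bromomethane form as one pair. From the complex of the two partners the electronic barrier is 8.4 kcal/mol higher than from the isolated molecules. The saddle point then carries a barrier of 18.4 kcal/mol above the partners' complex, in electronic energy. The counterpart in free energy is a barrier of 20.2 kcal/mol above the two partners' complex, in free energy. The path started from one initial conformer. The potential aims to copy ωB97M-V/def2-TZVPD.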